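Let us put the step on the board: `Fc1ccc([NH2+:8][BH3-:6])cc1.C1CC1[N:7]=[CH2:9]>>Fc1ccc([NH:8][BH2:6])cc1.C1CC1[NH:7][CH3:9]`.

Seeing these structures, the forecaster thought that H6 should go from B6 to the electrophilic carbon end C9 as a hydride, and that H8 should go from N8 to the basic nitrogen end N7 as a proton. The step drawn here, read from left to right, is a transfer of two hydrogens from an amine borane to an imine. Partner A is `[BH3-:6][NH2+:8]c1ccc(F)cc1`, which bears H6, H8, B6 and N8, and partner B is `[CH2:9]=[N:7]C1CC1`, which bears N7 and C9.

Let us read the drawing slowly. In partner A, N8 carries the fluorophenyl ring, B6, H8 and one other hydrogen, and B6 carries H6 and two other hydrogens. N8 bears the formal positive charge and B6 the formal negative charge. In partner B, N7 carries the cyclopropyl group and is doubly bonded to C9, a methylene end. On the right of the arrow both formal charges are gone. Two bonds form, H8-N7 and H6-C9, and two break, H8-N8 and B6-H6. C9-N7 drops to a single bond.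

What would somebody make of this with only the drawing to go on? The forecaster reasoned that the two transfers should reinforce one another through the developing charges. The forecaster judged the drive of the step to be large. The forecaster expected the proton to pass between two nitrogens of comparable character. On those counts the forecaster concluded that the transition state would be central. It pictured H8 still closer to N8 than to N7 at that point. The forecaster expected H8-N7 to be long there and H8-N8 to be only moderately stretched. The forecaster reasoned that entropy already paid in forming the complex should reduce the barrier counted from it. The forecaster guessed a figure for that barrier and one for each of the two lengths.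

Now we turn to the calculation and take the structure at the top of the path. The saddle point has a single imaginary frequency of 1241i cm-1, and the path has a single stage.

We follow H8 from N8 to N7. On the left of the path we have H8-N8 measuring 1.05 Å at the reactant end of the path. The optimised structure has H8-N8 measuring 1.32 Å at the transition state. The forecast of 1.15 Å for H8-N8 turned out 0.17 Å too short. On the other nitrogen, the reference is H8-N7 measuring 1.02 Å at the product end of the path. At the saddle point we read H8-N7 measuring 1.26 Å at the transition state. The forecast of 1.40 Å for H8-N7 turned out 0.14 Å too long.

Now H6, on its way from B6 to C9. We write B6-H6 measuring 1.22 Å at the reactant end of the path beside B6-H6 measuring 1.31 Å at the transition state. On the carbon side stand H6-C9 measuring 1.75 Å and H6-C9 measuring 1.11 Å at the product end of the path.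

A note for the board: charges are IAO charges and bond orders are Wiberg bond orders in the IAO basis, at B3LYP-D3(BJ)/def2-SVP. How far has each bond come? On the carbon side, the bond order of H6-C9 at the transition state, 0.22, is smaller than that of H8-N7, 0.47. Around N8 and B6, the bond order of B6-H6 at the transition state, 0.72, is larger than that of H8-N8, 0.41.

What does the vibration at the saddle point do? H8-N8 makes up 48% of the stretching of the four forming and breaking bonds in the imaginary mode, and H8-N7 makes up 41% of the stretching of the four forming and breaking bonds in the imaginary mode. H6-C9 makes up 8% of the stretching of the four forming and breaking bonds in the imaginary mode, and B6-H6 makes up 3% of the stretching of the four forming and breaking bonds in the imaginary mode.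

We take progress hydrogen by hydrogen. For H8, H8-N7 stands at 45% of its change in bond order at the transition state, and H8-N8 stands at 46% of its change in bond order. For H6, H6-C9 stands at 23% of its change in bond order, and B6-H6 stands at 26% of its change in bond order. Over the whole set, the four forming and breaking bonds have made 35% of their change in bond order on average. The blind forecast that the transition state would be central does not hold: the saddle point is early.

Now we move to energies. Unless something else is named, an energy here is a free energy (harmonic, 1 M) at ωB97M-V/def2-TZVP on geometries from B3LYP-D3(BJ)/def2-SVP in the gas phase and a barrier is counted from the complex of the two partners. Before the height itself we look at the frontier orbitals of the two partners, where the gap from the HOMO of partner B to the LUMO of partner A at B3LYP-D3(BJ)/def2-SVP, 5.8 eV, is smaller than the gap from the HOMO of partner A to the LUMO of partner B at B3LYP-D3(BJ)/def2-SVP, 6.8 eV.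

What does it cost to bring the partners into the shape of the saddle point? The electronic distortion energy of partner A at B3LYP-D3(BJ)/def2-SVP in the gas phase, 31.0 kcal/mol, is larger than that of partner B, 5.2 kcal/mol. Opposite that cost on our ledger stands an electronic interaction energy of -33.7 kcal/mol between the two distorted partners at the transition state at B3LYP-D3(BJ)/def2-SVP in the gas phase. Across the step we have a reaction energy of -25.8 kcal/mol between the minima at the two ends of the path, in free energy (harmonic, 1 M) at ωB97M-V/def2-TZVP//B3LYP-D3(BJ)/def2-SVP in the gas phase.

We end on the climb itself: level after level on the same structures (the saddle point and the minima on both sides, from B3LYP-D3(BJ)/def2-SVP), the barrier in free energy (harmonic, 1 M) above the complex of the two partners in the gas phase reads 17.4 kcal/mol at B3LYP-D3(BJ)/def2-SVP, 19.3 kcal/mol at B3LYP-D3(BJ)/def2-TZVP, 15.0 kcal/mol at PBE0-D3(BJ)/def2-SVP, 19.3 kcal/mol at ωB97X-D/def2-SVP and 21.8 kcal/mol at ωB97M-V/def2-TZVP. The blind forecast of 17.0 kcal/mol for the barrier in free energy (harmonic, 1 M) above the complex of the two partners at ωB97M-V/def2-TZVP//B3LYP-D3(BJ)/def2-SVP in the gas phase turned out 4.8 kcal/mol too low.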